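`[CH:9]#[N+:6][O-:2].O=C1C=CC(=O)N1C[CH:8]=[CH2:4]`

What does putting a bromine in place of the hydrogen on C9 do to this cycloaddition?

Let us start with the structures as drawn. The hydrogen member pairs the nitrile oxide `[CH:9]#[N+:6][O-:2]` with the allyl compound `[CH2:4]=[CH:8]CN1C(=O)C=CC1=O`, and the bromo member pairs the nitrile oxide `[O-:2][N+:6]#[C:9]Br` with that same allyl compound. In each dipole C9 is bonded to N6, and N6 is bonded to O2. The part of the partner that reacts is the vinyl end of the allyl arm on the ring nitrogen: C8 bears the methylene group leading to that nitrogen, and C4 is the bare methylene end. Two bonds form, C9-C8 and O2-C4, while C8-C4 drops to a single bond and C9-N6 drops to a double bond. The new ring has five atoms: C9, N6, O2, C4 and C8. The changed group sits directly on C9, an atom that gains a bond.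

What would that group do? The forecaster reasoned that bromine would lower the empty orbital of the dipole, which would strengthen its interaction with the filled orbital of the alkene. Against that, the forecaster expected the bromine lone pairs to make the linear dipole harder to bend, a premise that is probably mistaken, as a halogen on the carbon tends to make a nitrile oxide easier to bend. The forecaster judged that the first effect would outweigh the supposed stiffening, and that the bromo member should reach its transition state at the lower energy. The forecaster reasoned that the gap between the two should be narrow because bromine would be no strong conjugating acceptor.

The level is ωB97M-V/def2-TZVP//B3LYP-D3(BJ)/def2-SVP in the gas phase and the energies are given in electronic energy, unless something else is named; a barrier is counted from the separated molecules. On the direction, the blind forecast that the bromo member would have the lower barrier holds: the barrier in electronic energy above the separated molecules at ωB97M-V/def2-TZVP//B3LYP-D3(BJ)/def2-SVP in the gas phase for the bromo member, 9.5 kcal/mol, is lower than that for the hydrogen member, 14.3 kcal/mol. The blind forecast of 1.5 kcal/mol for the gap by which the bromo member would lie below the other, both barriers taken in electronic energy above the separated molecules at ωB97M-V/def2-TZVP//B3LYP-D3(BJ)/def2-SVP in the gas phase, came out 3.3 kcal/mol too small. Set side by side, the barrier in electronic energy above the separated molecules at ωB97M-V/def2-TZVP//B3LYP-D3(BJ)/def2-SVP in the gas phase of the bromo member lies 4.8 kcal/mol below that of the hydrogen member.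

Now the transition states, where the reacting atoms form a ring of five atoms. The bond to ask about next is C9-C8, the one that forms on the carbon bearing the changed group. For that bond, C9-C8 at the transition state of the hydrogen member, 2.22 Å, is shorter than that bond at the transition state of the bromo member, 2.26 Å. The other forming bond is O2-C4, with O2 at the opposite end of the dipole from C9. Both distances appear in the optimised structures, 2.22 Å for C9-C8 and 2.34 Å for O2-C4 at the transition state of the hydrogen member and 2.26 Å for C9-C8 and 2.34 Å for O2-C4 at the transition state of the bromo member. By bond order is meant the Wiberg bond order in the IAO basis, at B3LYP-D3(BJ)/def2-SVP. Here the two members are about the same in the O2-C4 distance, the mean share of their change in bond order that the two forming bonds have made and the synchronicity, all at the transition state. As for the place of the saddle point on the path, the transition state is early in both members.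

Where does the step end? In the calculation, the reaction energy in electronic energy between the separate, relaxed molecules of the two sides at ωB97M-V/def2-TZVP//B3LYP-D3(BJ)/def2-SVP in the gas phase for the hydrogen member, -50.4 kcal/mol, is higher than that for the bromo member, -58.8 kcal/mol. For a second look at the two barriers, the barrier in electronic energy above the separated molecules at B3LYP-D3(BJ)/def2-SVP in the gas phase for the hydrogen member, 9.3 kcal/mol, is higher than that for the bromo member, 4.2 kcal/mol.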